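Which bonds have to be made and which have to be broken here, and between which labelled atoms? Read them off the reaction: `CC(C)C/[C:1]([CH:6]=[CH2:3])=[CH:2]/[C:8](C)=[C:4]=O>>CC(C)C[C:1]1=[CH:6][CH2:3][C:4](=O)[C:8](C)=[CH:2]1`. The step drawn here, read from left to right, is a six-electron ring closure of a dienylketene to a cyclohexa-2,4-dienone.

Take what you must make: C4-C3 forms, and it is the one new bond between atoms that stand apart on the left. And what must you break? No atom parts from a neighbour; what is gone is a double bond at each of these places: C4-C8 drops to a single bond, C2-C1 drops to a single bond, and C6-C3 drops to a single bond. On the product side, C8-C2 rises to a double bond and C1-C6 rises to a double bond.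

Now the molecules. On the left you have an open chain. C4 is the central ketene carbon, double-bonded to oxygen and to C8, and C8 carries a methyl group. C1 holds an isobutyl group and the vinyl group C6-C3. What is C3 there? It is the terminal methylene of that vinyl group. On the right you have a ketone with a six-membered ring. C4 is now the carbonyl carbon, bonded to C8 and to C3, a ring methylene.

Both levels are run on one set of geometries, from B3LYP-D3(BJ)/def2-SVP; a reaction energy is the difference between the reactant and the product, each at its lowest located minimum; the energies are electronic, in the gas phase. This step's reaction energy reads -30.4 kcal/mol at M06-2X/def2-TZVP and -32.5 kcal/mol at ωB97M-V/def2-TZVP; the shift is -2.1 kcal/mol. Over 127 counted steps of this class, the median shift is -2.3 kcal/mol and eight of ten fall between -3.1 kcal/mol and -1.8 kcal/mol; this step, one of those counted, lies inside that span. On a further step of the class, the class's rule gives its reaction energy at ωB97M-V/def2-TZVP as the one at M06-2X/def2-TZVP less 2.3 kcal/mol, usually to within 0.8 kcal/mol, as far as that span reaches from the median; what the margin covers is the shift's spread among the counted steps, not the error of either level. On this step: -30.4 kcal/mol less 2.3 kcal/mol gives -32.7 kcal/mol, against -32.5 kcal/mol at ωB97M-V/def2-TZVP, 0.2 kcal/mol away, inside the margin.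

How often such an estimate holds was counted on some computed cases of the class; for further cases it may hold less often.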